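Let us begin at the reactant end of the path and put the two molecules on the board. Take `C=C[C:3]#[N+:2][O-:4]`: three atoms in a chain, C3, N2 and O4, with a triple bond between C3 and N2, a positive formal charge on N2 and a negative one on O4. C3 also carries a vinyl group. Now take `[CH:1]#[C:5]C(=O)OCC`: C5 and C1 share a triple bond, C1 carries a hydrogen and C5 carries the ester group. Here is the whole step, with the reacting atoms labelled: `C=C[C:3]#[N+:2][O-:4].CCOC(=O)[C:5]#[CH:1]>>C=C[c:3]1[n:2][o:4][c:5](C(=O)OCC)[cH:1]1`.

The step drawn here, read from left to right, is a 1,3-dipolar cycloaddition of a nitrile oxide to an alkyne.

Reading across the arrow, we find two bonds that form, C3-C1 and O4-C5. C3-C1 joins the carbon of the chain to the alkyne carbon with the hydrogen; O4-C5 joins the negatively charged oxygen to the alkyne carbon with the ester group. In the product as drawn, C3, N2, O4, C5 and C1 make up a ring of five atoms. The vinyl group stays on C3, the ester group stays on C5, and C1 keeps its hydrogen. N2-O4, C3-N2 and C1-C5 are ring bonds in that drawing, and the formal charges on N2 and O4 are gone.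

We fix our terms now, so that we can follow the path. Unless the sentence names something else, read every energy as electronic energy at B3LYP-D3(BJ)/def2-SVP in the gas phase and every barrier as measured from the complex of the two partners. By bond order is meant the Wiberg bond order in the IAO basis, by charge the IAO charge.

The two bonds to watch are C3-C1 and O4-C5: at 1% of the stretch of the path in which the bonds change, the electronic energy at B3LYP-D3(BJ)/def2-SVP in the gas phase is 11.0 kcal/mol above the complex of the two partners, with C3-C1 at 2.49 Å (bond order 0.08), O4-C5 at 2.61 Å (0.05).

Where does the transition state lie? The transition state lies at 22% of the stretch of the path in which the bonds change. How far have the two forming bonds come there? The two forming bonds have made 19% of their change in bond order at the transition state, on average: by that measure (under 40% early, over 60% late) it is early; where it lies on the way, in per cent of the stretch, is another measure. And how high does it stand? The calculation gives a 15.5 kcal/mol barrier above the complex of the two partners, in electronic energy at B3LYP-D3(BJ)/def2-SVP in the gas phase. Right beside it stands a 17.5 kcal/mol barrier above the complex of the two partners, in electronic energy at ωB97M-V/def2-TZVP//B3LYP-D3(BJ)/def2-SVP in the gas phase.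

The path has a single stage. Do C3-C1 and O4-C5 change together or one after the other? Along the path C3-C1 changes before O4-C5. And where along the stretch does each of them reach the midpoint of its change? C3-C1 has made half of its change by 40% of the stretch of the path in which the bonds change, and O4-C5 has made half of its change by 61% of that stretch.

Now we look at C3-C1 and O4-C5 once more: at 76% of the stretch of the path in which the bonds change, the electronic energy at B3LYP-D3(BJ)/def2-SVP in the gas phase is 29.9 kcal/mol below the complex of the two partners, with C3-C1 at 1.51 Å (bond order 1.06), O4-C5 at 1.84 Å (0.75). The path goes on beyond the point at 76% of that stretch: the energy there is still 46.6 kcal/mol above the minimum at the product end of the path. The step carries a reaction energy of -76.5 kcal/mol between the minima at the two ends of the path, in electronic energy at B3LYP-D3(BJ)/def2-SVP in the gas phase.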